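`N#CC[C:8]#[N+:4][S-:9].C/[N:3]=[CH:5]/CC(F)F`

Look at what stays the same in both reactions, class. One molecule is identical throughout, `C/[N:3]=[CH:5]/CC(F)F`, with N3 doubly bonded to C5, a methyl group on N3 and a difluoroethyl chain on C5. The other molecule keeps its three-atom core in both cases: C8 triply bonded to N4, which has a formal positive charge and carries S9, with a formal negative charge. Write the two reactions out: `N#CC[C:8]#[N+:4][S-:9].C/[N:3]=[CH:5]/CC(F)F>>C[N:3]1[C:8](CC#N)=[N:4][S:9][C@H:5]1CC(F)F` and `C[C:8]#[N+:4][S-:9].C/[N:3]=[CH:5]/CC(F)F>>C[C:8]1=[N:4][S:9][C@@H:5](CC(F)F)[N:3]1C`.

What happens to these atoms? Two bonds form, C8-N3 and S9-C5, while N3-C5 drops to a single bond and C8-N4 drops to a double bond. Each product has a five-membered ring.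

So what differs? One group, the one on C8: a cyanomethyl group in one member, a methyl group in the other. The cyanomethyl group is a methylene carrying a cyano group. C8 gains a bond in this step. The change therefore sits directly on a reacting atom.

You now have three open questions. What does the swap do to the barrier? What do you find at each transition state? Where does each step end?

Start with the barrier. All the energies here share one convention: the level is ωB97M-V/def2-TZVP//B3LYP-D3(BJ)/def2-SVP in the gas phase, the energies are given in electronic energy and a barrier is counted from the separated molecules, unless something else is named. In the calculation, going from the cyanomethyl member to the methyl member raises the barrier in electronic energy above the separated molecules at ωB97M-V/def2-TZVP//B3LYP-D3(BJ)/def2-SVP in the gas phase by 3.4 kcal/mol, from -1.3 kcal/mol to 2.1 kcal/mol.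

Now turn to the transition states. The varied group stands on C8. The bond to ask about is C8-N3, then S9-C5. How far has each come in each member? You need a measure for that: the bond orders are of Wiberg's kind, in the IAO basis, at B3LYP-D3(BJ)/def2-SVP. Where do the two structures stand on the path? The transition state is early in both members. Put the members side by side, bond by bond, and the two members are about the same in the mean share of their change in bond order that the two forming bonds have made, the share of its change in bond order that C8-N3 has made, the share of its change in bond order that S9-C5 has made and the synchronicity, all at the transition state.

That leaves the end of the step. Each member closes its ring with its own group still on C8. How do the two reaction energies compare? The calculation finds that the reaction energy in electronic energy between the separate, relaxed molecules of the two sides at ωB97M-V/def2-TZVP//B3LYP-D3(BJ)/def2-SVP in the gas phase for the methyl member, -48.2 kcal/mol, is higher than that for the cyanomethyl member, -55.9 kcal/mol.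

Finally, how far does the effect on the barrier hang on the method? Set the barrier difference from the start beside this comparison: the barrier in electronic energy above the separated molecules at B3LYP-D3(BJ)/def2-SVP in the gas phase for the cyanomethyl member, -6.4 kcal/mol, is lower than that for the methyl member, -2.6 kcal/mol.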